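Two groups frame this case. In the diene `Cl[C:1]([CH:4]=[CH2:2])=[CH2:3]` a chlorine atom stands on C1, an inner carbon of the four-carbon chain. C1 carries the methylene end C3 directly, whereas the other methylene end, C2, is joined through C4. In the aldehyde `Fc1cccc(C[CH:8]=[O:6])c1` the carbonyl carbon C8 is double-bonded to O6 and carries a methylene group that links it to a fluorine-bearing benzene ring.

Either end of the diene can meet either end of the carbonyl group, and that is the fork. On the para paths C2-C8 and C3-O6 form, as drawn here for the endo case: `Cl[C:1]([CH:4]=[CH2:2])=[CH2:3].Fc1cccc(C[CH:8]=[O:6])c1>>Fc1cccc(C[C@H:8]2[CH2:2][CH:4]=[C:1](Cl)[CH2:3][O:6]2)c1`. On the meta paths the pairing is reversed and C3-C8 and C2-O6 form, again drawn for the endo case: `Cl[C:1]([CH:4]=[CH2:2])=[CH2:3].Fc1cccc(C[CH:8]=[O:6])c1>>Fc1cccc(C[C@@H:8]2[CH2:3][C:1](Cl)=[CH:4][CH2:2][O:6]2)c1`. Within each pairing the same two bonds form, and the two paths go by the names endo and exo. In every case C8-O6, C1-C3 and C2-C4 drop to single bonds, C1-C4 rises to a double bond, and the product has a ring of six atoms that holds O6 and the chlorine-bearing C1.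

From the structures one would expect the aldehyde to act as the electron-poor partner, with positive character building on the diene. The forecaster reasoned that the chlorine on C1 would stabilise that charge through its lone pairs only with C1 at a terminus of the allylic fragment. That position should arise with C3 bonding to C8, and C2 bonding to C8 would leave the chlorine in the centre with its inductive withdrawal alone. The forecaster argued that the meta paths should therefore have the lower barriers. The forecaster judged that the benzyl group on C8 would pay a penalty in the endo arrangement and offer no second pi system in return (in fact it does have one, its benzene ring, though not conjugated with the carbonyl group), so that the exo arrangement should be preferred in each pairing. The forecaster expected that the four barriers would rise from exo meta over endo meta and exo para to endo para.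

Unless something else is named, an energy here is an electronic energy at ωB97M-V/def2-TZVP on geometries from B3LYP-D3(BJ)/def2-SVP in the gas phase and a barrier is counted from the separated molecules. Concerning the order of the four barriers, the blind forecast that the barriers would rise in the order the exo meta path, the endo meta path, the exo para path and the endo para path does not hold: in rising order of the barrier in electronic energy above the separated molecules at ωB97M-V/def2-TZVP//B3LYP-D3(BJ)/def2-SVP in the gas phase: the endo meta path, 23.2 kcal/mol, and the exo meta path, 23.6 kcal/mol, about the same; the endo para path, 25.1 kcal/mol; the exo para path, 26.4 kcal/mol.

Within the meta pairing, the barrier in electronic energy above the separated molecules at ωB97M-V/def2-TZVP//B3LYP-D3(BJ)/def2-SVP in the gas phase of the exo meta path and that of the endo meta path lie 0.4 kcal/mol apart, which counts as about the same; the endo meta path and the exo meta path lie too close to name a winner. Between the two pairings, the barrier in electronic energy above the separated molecules at ωB97M-V/def2-TZVP//B3LYP-D3(BJ)/def2-SVP in the gas phase of the endo para path lies 1.9 kcal/mol above that of the endo meta path, and the barrier in electronic energy above the separated molecules at ωB97M-V/def2-TZVP//B3LYP-D3(BJ)/def2-SVP in the gas phase of the exo para path lies 3.2 kcal/mol above that of the endo meta path. Across the four paths the calculation gives a range of 3.2 kcal/mol between the lowest and the highest value of the barrier in electronic energy above the separated molecules at ωB97M-V/def2-TZVP//B3LYP-D3(BJ)/def2-SVP in the gas phase in the series.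

What do the transition states look like? In each path the reacting atoms form a ring of six atoms. The optimised structures of the meta pairing have C3-C8 at 2.07 Å and C2-O6 at 2.01 Å at the transition state of the endo meta path, and C3-C8 at 2.03 Å and C2-O6 at 2.07 Å at the transition state of the exo meta path. Those of the para pairing have C2-C8 at 2.05 Å and C3-O6 at 2.03 Å at the transition state of the endo para path, and C2-C8 at 2.06 Å and C3-O6 at 2.02 Å at the transition state of the exo para path.

Turning to how far the new bonds have come, by bond order is meant the Wiberg bond order in the IAO basis, at B3LYP-D3(BJ)/def2-SVP. On the meta side, the two forming bonds have made 41% of their change in bond order on average at the transition state of the endo meta path, and the two forming bonds have made 41% of their change in bond order on average at the transition state of the exo meta path. On the para side, the two forming bonds have made 42% of their change in bond order on average at the transition state of the endo para path, and the two forming bonds have made 42% of their change in bond order on average at the transition state of the exo para path. The transition state is central in all four paths. Set side by side, in rising order of the synchronicity at the transition state: the exo meta path, 0.82; the endo meta path, 0.88, and the endo para path, 0.88, and the exo para path, 0.90, about the same.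

The four products come next: in rising order of the reaction energy in electronic energy between the separate, relaxed molecules of the two sides at ωB97M-V/def2-TZVP//B3LYP-D3(BJ)/def2-SVP in the gas phase: the endo meta path, -29.9 kcal/mol, and the endo para path, -29.4 kcal/mol, and the exo meta path, -29.4 kcal/mol, and the exo para path, -29.0 kcal/mol, about the same.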